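`[O:1]1[CH:5]2[O:9][CH:8]12`

At the saddle point the reacting atoms O1, C5, O9 and C8 form a ring of four atoms, and every bond that changes lies between these atoms. The reactant `[O:1]1[CH:5]2[O:9][CH:8]12` is drawn as two three-membered rings that share the bond between C5 and C8: each oxygen bridges the same pair of carbons. In the product `[O:1]=[CH:8][CH:5]=[O:9]` each oxygen is bonded to a single carbon. Reading one drawing against the other gives the step. C5-O1 breaks and C8-O9 breaks. C5-O9 rises to a double bond and C8-O1 rises to a double bond. The link between the two carbons is drawn single on both sides, and each carbon carries its hydrogen throughout. The whole change is written `[O:1]1[CH:5]2[O:9][CH:8]12>>[O:1]=[CH:8][CH:5]=[O:9]`.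

The saddle point and the minima on both sides of it were optimised at B3LYP-D3(BJ)/def2-SVP in the gas phase; every other level enters as a single point on those geometries. Several things are open. How high does the saddle point stand above the bicyclic minimum? What does the dispersion term contribute to that height? How far does the number differ when other levels are applied to the same geometries? One convention comes before the energies: unless something else is named, an energy here is an electronic energy at B3LYP-D3(BJ)/def2-SVP in the gas phase, and a barrier is counted from the minimum at the reactant end of the path.

The shifts are taken in turn, starting with the dispersion term. For the opening of the two rings, at B3LYP-D3(BJ)/def2-SVP, in electronic energy, the D3(BJ) dispersion term moves the barrier, counted from the minimum at the reactant end of the path, by 0.0 kcal/mol, which counts as about the same. Next comes the change of both functional and basis set. For the same saddle point, set against B3LYP-D3(BJ)/def2-SVP, M06-2X/def2-TZVP//B3LYP-D3(BJ)/def2-SVP raises the barrier, counted from the minimum at the reactant end of the path, by 1.4 kcal/mol, both in electronic energy in the gas phase. For the remaining level, set against B3LYP-D3(BJ)/def2-SVP, ωB97M-V/def2-TZVP//B3LYP-D3(BJ)/def2-SVP moves the barrier, counted from the minimum at the reactant end of the path, by 0.5 kcal/mol, which counts as about the same, both in electronic energy in the gas phase.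

The barriers themselves are given in the same order of levels. The geometry's own level yields a 0.3 kcal/mol barrier in electronic energy above the minimum at the reactant end of the path at B3LYP-D3(BJ)/def2-SVP in the gas phase. With the dispersion term left out, the calculation finds a 0.3 kcal/mol barrier in electronic energy above the minimum at the reactant end of the path at B3LYP/def2-SVP//B3LYP-D3(BJ)/def2-SVP in the gas phase. The single points at the next level give a 1.7 kcal/mol barrier in electronic energy above the minimum at the reactant end of the path at M06-2X/def2-TZVP//B3LYP-D3(BJ)/def2-SVP in the gas phase. The final set of single points gives a 0.8 kcal/mol barrier in electronic energy above the minimum at the reactant end of the path at ωB97M-V/def2-TZVP//B3LYP-D3(BJ)/def2-SVP in the gas phase.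

What remains is the energy between the two ends of the path, from the bicyclic minimum to the open dialdehyde. The optimised minima are separated by a -80.8 kcal/mol reaction energy in electronic energy between the minima at the two ends of the path at B3LYP-D3(BJ)/def2-SVP in the gas phase. Leaving out the dispersion term leads to a -80.3 kcal/mol reaction energy in electronic energy between the minima at the two ends of the path at B3LYP/def2-SVP//B3LYP-D3(BJ)/def2-SVP in the gas phase. The third level in the series has a -71.0 kcal/mol reaction energy in electronic energy between the minima at the two ends of the path at M06-2X/def2-TZVP//B3LYP-D3(BJ)/def2-SVP in the gas phase. The fourth level has a -74.4 kcal/mol reaction energy in electronic energy between the minima at the two ends of the path at ωB97M-V/def2-TZVP//B3LYP-D3(BJ)/def2-SVP in the gas phase.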